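The step is drawn as `CC[C:1](C)=[N+:3]=[N-:4].C[C:5]#[C:7]C(F)(F)F>>CC[C@@:1]1(C)[N:3]=[N:4][C:7](C(F)(F)F)=[C:5]1C`. Two groups sit on C1, a methyl group and an ethyl group, and the methylene carbon of the ethyl group stands next to C1. C5 carries a methyl group. C7 carries a trifluoromethyl group, whose carbon holds three fluorine atoms. N3 and N4 carry no substituent, and none of C1, C5 and C7 carries a hydrogen atom. C5 and C7 bear different groups, and the two ends of the triple bond are distinct as drawn. The step drawn here, read from left to right, is a 1,3-dipolar cycloaddition of a diazo compound to an alkyne.

The diazo compound is `CC[C:1](C)=[N+:3]=[N-:4]`. In it C1 is doubly bonded to N3, N3 is doubly bonded to N4, and the drawing places a formal positive charge on N3 and a formal negative charge on N4. The alkyne is `C[C:5]#[C:7]C(F)(F)F`, with a triple bond between C5 and C7. The product is `CC[C@@:1]1(C)[N:3]=[N:4][C:7](C(F)(F)F)=[C:5]1C`, a neutral molecule with a five-membered ring made of C1, N3, N4, C7 and C5.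

Two bonds form. C1-C5 joins the substituted carbon of the diazo compound to the alkyne carbon that bears the methyl group, so this new bond links two carbons that each carry a methyl group. N4-C7 joins the terminal nitrogen to the alkyne carbon that bears the trifluoromethyl group. No bond breaks as drawn. C1-N3 drops to a single bond, and C5-C7 drops to a double bond. N3 and N4 are joined by a double bond in both drawings, and the formal charges on these two atoms are absent from the product as drawn.

In the product C1 bears the methyl group, the ethyl group, N3 and C5, four different neighbours, and it is drawn with one defined configuration. C5 keeps its methyl group and C7 its trifluoromethyl group. The methyl group on C5 stands on the ring carbon adjacent to C1, and the trifluoromethyl group stands on the ring carbon adjacent to N4. At the saddle point the reacting atoms form a ring of five atoms: C1, C5, C7, N4 and N3. The path from that saddle point was followed down to both ends.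

Counted from the complex of the two partners, the energies are electronic, at B3LYP-D3(BJ)/def2-SVP in the gas phase; how far a bond has come is measured by the share made of its change in Wiberg bond order from end to end of the path. 12.6 kcal/mol is the barrier, -53.1 kcal/mol the reaction energy. The saddle point in numbers: C1-C5 2.34 Å (bond order 0.26) and N4-C7 2.30 Å (bond order 0.23). There the two forming bonds have come 24% of their way on the mean; in its class, 233 steps computed alike, the median is 27% and eight of ten lie between 23% and 30%: this step lies at the lower edge of that span, within a point of its end. Halved at the median of their reaction energies, -44.0 kcal/mol, these steps show a median of 25% at the saddle points of the more downhill half and of 28% in the other half: in this class the bonds have come less far at the saddle points of the more downhill steps; this step is of the more downhill half. Three classes, computed alike and ordered by their median reaction energies, each with that median and, behind it, the median of how far the bonds have come at its saddle points: this step's own class, 233 steps: -44.0 kcal/mol, 27%; 90 steps of the kind a Wolff rearrangement: -23.2 kcal/mol, 40%; 34 steps of the kind a [2+2] cycloreversion of a beta-lactam to an alkene and an isocyanate: +13.8 kcal/mol, 66%. In this step's class the bonds have come within 4 points of the class's median in eight of ten or more of the steps: so much to allow for on a next step of the class; less far the more downhill that next step is. At the more reliable ωB97M-V/def2-TZVP the median reaction energy for the Wolff rearrangement would be about -33 kcal/mol in place of -23.2 kcal/mol.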